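Start with the groups at the reacting atoms in `COC[CH2:3][C:1][O:2]C>>COC/[CH:3]=[CH:1]/[O:2]C`: a methoxy group sits on C1 through O2, and a methoxymethyl group sits on C3. As drawn, from left to right, this step is a 1,2-shift of hydrogen in a singlet carbene. What do you have on the left? The molecule is `C[O:2][C:1][CH2:3]COC`, a neutral carbene with its carbene centre at C1, which carries no hydrogen at all. Next door, C3 is a methylene carbon, and one of its two hydrogens is named H3. And on the right? You have `C[O:2]/[CH:1]=[CH:3]/COC`, a neutral enol ether, drawn as the E isomer. Now compare the two sides, bond by bond. Which bond is new on the product side? That is H3-C1, so C1 now bears a hydrogen. Which bond is gone? That is H3-C3, so C3 has one hydrogen left. What becomes of the link between the two reacting carbons? C3-C1 rises to a double bond.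

Both reaction energies are taken between the reactant and the product, each at its lowest located minimum, the reactant side's energy being taken off the product side's; everything here is at B3LYP-D3(BJ)/def2-SVP in the gas phase, the geometries and harmonic frequencies too; in this class one molecule becomes another; free energies are for ideal gases at 298.15 K, each species at 1 atm. For this step the calculation gives a reaction energy of -49.6 kcal/mol in electronic energy and of -48.6 kcal/mol in free energy: its correction is +1.0 kcal/mol. +0.1 kcal/mol is the entropy term by itself: with the count of molecules unchanged, translation carries over and rotation nearly so; zero-point energy and thermal enthalpy make up the other +0.9 kcal/mol of the correction. Across all classes, over 14,077 computed steps in which one molecule becomes another (none larger than 26 non-hydrogen atoms), the corrections have their median at 0.0 kcal/mol; -1.7 kcal/mol to +2.8 kcal/mol holds four in five; where no class is known, nothing is added to the electronic reaction energy; keep a margin of 2.8 kcal/mol. Counting this class alone, 117 steps give a median correction of +1.7 kcal/mol, four in five between +0.3 kcal/mol and +2.8 kcal/mol; this step lies inside that range. For a further step of the class: add 1.7 kcal/mol to its electronic reaction energy to obtain the one in free energy; margin 1.4 kcal/mol, that range's farthest reach from its median; both margins are on the correction between the two kinds of energy, neither on the level's own error. This step by the coarser rule: -49.6 kcal/mol unchanged, against -48.6 kcal/mol from the calculation, a gap of 1.0 kcal/mol, inside that rule's margin of 2.8 kcal/mol. The class's rule on this step: -49.6 kcal/mol plus 1.7 kcal/mol gives -47.9 kcal/mol, 0.7 kcal/mol from the computed -48.6 kcal/mol, inside the class's margin of 1.4 kcal/mol; the nearer estimate is the class's.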